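Start with the bonds you have to make and break in `CC(C)(c1cccc(C#N)c1)[CH:1]=[O+:6][BH3-:9]>>CC(C)(c1cccc(C#N)c1)[CH2:1][O:6][BH2:9]`: H9-C1 forms and B9-H9 breaks. The step drawn here, read from left to right, is a hydride shift from boron to carbon in the Lewis adduct of a borane and a carbonyl compound. Now read the two sides. On the left, O6 carries a formal plus charge and B9 a formal minus charge; on the right, both atoms are neutral. C1-O6 is drawn double on the left and drops to a single bond on the right. B9 keeps its two other hydrogens, and the carbon next to C1 carries two methyl groups and a benzene ring with a cyano group.

So what do you want to know? How high is the climb from the reactant to the saddle point? And when you quote that climb, which number do you mean? One saddle point can give several, and all of them are correct.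

Fix the terms now: unless something else is named, an energy here is an electronic energy at ωB97M-V/def2-TZVP on geometries from B3LYP-D3(BJ)/def2-SVP in the gas phase, and a barrier is counted from the reactant at its lowest located minimum. For the bare electronic energy, the calculation finds a 13.3 kcal/mol barrier in electronic energy above the reactant at its lowest located minimum at ωB97M-V/def2-TZVP//B3LYP-D3(BJ)/def2-SVP in the gas phase.

Now walk through the kinds of energy. Zero-point energy comes in with a 12.4 kcal/mol barrier in electronic energy with zero-point energy above the reactant at its lowest located minimum at ωB97M-V/def2-TZVP//B3LYP-D3(BJ)/def2-SVP in the gas phase. Enthalpy brings a 12.1 kcal/mol barrier in enthalpy above the reactant at its lowest located minimum at ωB97M-V/def2-TZVP//B3LYP-D3(BJ)/def2-SVP in the gas phase.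

The free energy of activation is the quantity that transition state theory places in the exponent of the rate constant.

Your harmonic treatment gives a 12.8 kcal/mol barrier in free energy (harmonic, 1 atm) above the reactant at its lowest located minimum at ωB97M-V/def2-TZVP//B3LYP-D3(BJ)/def2-SVP in the gas phase. And the low modes? Their treatment brings a 12.7 kcal/mol barrier in free energy (low modes after Grimme, 1 atm) above the reactant at its lowest located minimum at ωB97M-V/def2-TZVP//B3LYP-D3(BJ)/def2-SVP in the gas phase. Change the standard state, and you read a 12.8 kcal/mol barrier in free energy (harmonic, 1 M) above the reactant at its lowest located minimum at ωB97M-V/def2-TZVP//B3LYP-D3(BJ)/def2-SVP in the gas phase. With both changes in place, you have a 12.7 kcal/mol barrier in free energy (low modes after Grimme, 1 M) above the reactant at its lowest located minimum at ωB97M-V/def2-TZVP//B3LYP-D3(BJ)/def2-SVP in the gas phase.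

Next, keep the geometries and change the method. What do you get? On the geometries optimised at B3LYP-D3(BJ)/def2-SVP, the saddle point's and those of the minima on both sides, the barrier in electronic energy above the reactant at its lowest located minimum in the gas phase comes to 14.9 kcal/mol at B3LYP-D3(BJ)/def2-SVP, 14.2 kcal/mol at B3LYP-D3(BJ)/6-31G(d), 12.9 kcal/mol at M06-2X/6-311+G(d,p), 13.2 kcal/mol at M06-2X/def2-TZVP and 13.3 kcal/mol at ωB97M-V/def2-TZVP. Take the shift for one of them. Going from B3LYP-D3(BJ)/def2-SVP to M06-2X/def2-TZVP//B3LYP-D3(BJ)/def2-SVP, in electronic energy in the gas phase, lowers the barrier, counted from the reactant at its lowest located minimum, by 1.7 kcal/mol.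

And what about a medium around the molecule? Take toluene. Going from the gas phase to a conductor-like polarizable continuum model of toluene at B3LYP-D3(BJ)/def2-SVP, in electronic energy, raises the barrier, counted from the reactant at its lowest located minimum, by 2.0 kcal/mol. Then take acetonitrile. Going from the gas phase to a conductor-like polarizable continuum model of acetonitrile at B3LYP-D3(BJ)/def2-SVP, in electronic energy, raises the barrier, counted from the reactant at its lowest located minimum, by 3.6 kcal/mol.

Where does the step lead? It ends at `BOCC(C)(C)c1cccc(C#N)c1`. The step shows a reaction energy in electronic energy between the minima at the two ends of the path at B3LYP-D3(BJ)/def2-SVP in the gas phase that comes to -37.6 kcal/mol. It also shows a reaction energy in electronic energy between the minima at the two ends of the path at ωB97M-V/def2-TZVP//B3LYP-D3(BJ)/def2-SVP in the gas phase that comes to -38.3 kcal/mol.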